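A: The drawing first: `CC(C)(C)O[C@:6](Oc1ccccc1)([N@@H+:4](CC(=O)N1CCc2ccccc2[C@H]1C1CCCCC1)[C@H](CO)C(C)(C)C)[O-:5].c1c[nH:9][c:2](cc1)=[O:3]>>C1CC([C@H]2N(C(=O)C[N:4]([C@@H](C(C)(C)C)CO)[C@@:6](Oc3ccccc3)(OC(C)(C)C)[OH:5])CCc3c2cccc3)CCC1.[OH:3][c:2]1cccc[n:9]1`.

A: The forecaster thought of the pyridone as a bridge between the two charged ends of the substrate.

B: What can be read off the drawing itself?

A: N4 carries H4 and the formal positive charge, and O5 carries the formal negative charge. C6 bears both N4 and O5. In the pyridone, N9 carries H9 and C2 bears O3 as a carbonyl oxygen. On the right of the arrow, O5-H9 and H4-O3 have formed, while N4-H4 and N9-H9 have broken.

B: How did the forecaster assign the protons?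

A: It reasoned that N9 would give H9 to O5 and that O3 would take H4 from N4.

B: And the energy?

A: The forecaster judged the separated charges on nearby atoms to be strongly destabilising. It reasoned that neutralising them would more than pay for the loss of the pyridone's tautomer preference. It concluded that the step should be strongly downhill. The forecaster reasoned that such a driving force should keep the barrier down because the reactants would be preorganised.

B: What about the look of the transition state?

A: The forecaster reasoned that the driving force would lie mainly in the alkoxide pulling H9 from N9. It expected O5-H9 to be short at the saddle point.

B: And H4?

A: It thought that O3 would pull H4 from N4 as the pyridone ring gained anionic character. It expected H4 to sit closer to N4, with H4-O3 compressed.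

B: Now the calculation. How does it class the step?

A: As drawn, the step is a proton relay through 2-pyridone which converts a zwitterionic tetrahedral adduct into the neutral one.

B: What stands behind its numbers?

A: Both energies and geometries stem from a neural network potential named OrbMol v2. The zero is the reactant-side minimum, in gas-phase electronic energy, where nothing else is named; at the reactant end the molecules form a single complex.

B: How do the two sides compare?

A: The calculation assigns the step a reaction energy of -9.0 kcal/mol, between the two end minima, the products staying together as one complex.

B: How high is the saddle point?

A: This step carries an 8.8 kcal/mol barrier. The blind forecast of 2.5 kcal/mol for the barrier was 6.3 kcal/mol too low. The path started from one initial conformer.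

B: Where do the protons sit on the two sides?

A: On the left of the arrow, the optimised structure shows an N4-H4 length of 1.04 Å at the reactant end and N9-H9 at 1.03 Å at the start of the path. On the right, the computed structures have O5-H9 at 0.98 Å at the product end of the path and H4-O3 at 0.98 Å in the path's last minimum.

B: And the bonds that break, at the saddle point?

A: N4-H4 in the transition structure, 1.36 Å, is longer than N9-H9, 1.07 Å. The bond orders are Wiberg values, computed with GFN2-xTB. The same structure shows N4-H4 with a bond order of 0.38 at the transition state and N9-H9 with a bond order of 0.74.

B: What do the heavy atoms show there?

A: Around C6 the calculation shows C6-O5 with a bond order of 1.25 and N4-C6 with a bond order of 0.81. In the pyridone ring it has O3-C2 with a bond order of 1.34.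

B: Now the bond at O5.

A: The saddle point shows O5-H9 with a bond order of 0.15 and O5-H9 at 1.55 Å at the transition state. The guess of 1.15 Å for O5-H9 turned out 0.40 Å too short.

B: And the bond at O3?

A: The same structure has H4-O3 with a bond order of 0.47 and H4-O3 at 1.18 Å at the saddle point. The forecast of 1.50 Å for H4-O3 lay 0.32 Å too long. The potential approximates ωB97M-V in def2-TZVPD. A correction fitted to DFT on steps of this kind lowered the energy of the saddle point by three tenths of a kcal/mol.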